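`COC(OC)[C:4]1([C:3](=O)[N:6]=[N+:7]=[N-:9])CC1>>COC(OC)[C:4]1([N:6]=[C:3]=O)CC1.[N:7]#[N:9]`

`COC[C:4]1([C:3](=O)[N:6]=[N+:7]=[N-:9])CC1>>COC[C:4]1([N:6]=[C:3]=O)CC1.[N:7]#[N:9]`

Taken from left to right as drawn, the one reaction is a Curtius rearrangement and so is the other.

Both the dimethoxymethyl member and the methoxymethyl member have a three-membered carbon ring on each side of the arrow. The atoms whose bonds change carry the same labels in the two reactions. On the left-hand side stands one molecule, an acyl azide: ring atom C4 bears the carbonyl carbon C3, and C3 bears the azide chain N6, N7, N9. On the right-hand side stand two molecules: an isocyanate, in which C4 bears N6 and N6 is joined to C3, and dinitrogen, made of N7 and N9. The right-hand side has a new bond, C4-N6. Gone are C4-C3 and N6-N7. C3-N6 is drawn single on the left and double on the right; N7-N9 is drawn double on the left and triple on the right. The group changed from one member to the other is the substituent on ring atom C4. In the dimethoxymethyl member it is a carbon with two methoxy groups and one hydrogen; in the methoxymethyl member it is a carbon with one methoxy group and two hydrogens. On both sides of each reaction this group is attached directly to C4, an atom whose bonds change.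

The reaction energies compared are electronic ones, from the single level B3LYP-D3(BJ)/def2-SVP; a reaction energy is, for both members, the difference between the separate, relaxed molecules of the two sides, left-hand side subtracted from right-hand side; a difference of 1.0 kcal/mol or less is too close to call; above that, the lower reaction energy is the more negative or less positive one; the structures of reactants and products were optimised once, in the gas phase, and both media use them.

The reaction energies in the gas phase are -43.5 kcal/mol (the dimethoxymethyl member) and -41.7 kcal/mol (the methoxymethyl member): a difference of 1.8 kcal/mol, and the dimethoxymethyl member lies lower.

In a conductor-like polarizable continuum model of acetonitrile, -42.9 kcal/mol is computed as the reaction energy of the dimethoxymethyl member, -42.6 kcal/mol as that of the methoxymethyl member: a difference of 0.3 kcal/mol, too close to call.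

The methoxymethyl member's reaction energy less the dimethoxymethyl member's equals the energy of an exchange on paper, in which the methoxymethyl member's reaction runs forwards and the dimethoxymethyl member's backwards.

From the gas phase to the conductor-like model of acetonitrile, +0.6 kcal/mol is the shift of the dimethoxymethyl member's reaction energy and -0.9 kcal/mol that of the methoxymethyl member's; the difference between the two changes by 1.5 kcal/mol, from +1.8 kcal/mol to +0.3 kcal/mol.

The count for this class covers 297 pairs built from 203 reactions: the median sizes are 0.6 kcal/mol for the shift of a reaction energy and 0.4 kcal/mol for the change of a difference; in eight pairs out of ten the change stays at 0.9 kcal/mol or less; 148 pairs can be ranked in the gas phase, and in the conductor-like model of acetonitrile the ranking is unchanged in 124, reversed in none and lost, as too close, in 24; that count includes this pair.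

Given a further pair from this class, estimate the difference in the conductor-like model of acetonitrile by the one in the gas phase; eight times out of ten the two lie within 0.9 kcal/mol; of the 148 ranked pairs the ranking survives in 124; single reaction energies are shifted more, but less than twice as much: 0.6 kcal/mol against 0.4 kcal/mol in the median; agreement between the two settings is counted; the accuracy of the continuum model is a separate matter.

This pair's own difference changes by 1.5 kcal/mol between the two settings, outside the rule's 0.9 kcal/mol; the dimethoxymethyl member lies lower in the gas phase, while in the conductor-like model of acetonitrile no lower member can be named.

How often such an estimate holds was counted on some computed cases of the class; for further cases it may hold less often.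

On the same geometries the more reliable ωB97M-V/def2-TZVP gives gas-phase reaction energies of -52.6 kcal/mol for the dimethoxymethyl member and -51.2 kcal/mol for the methoxymethyl member.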